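An ortho-chlorophenyl group sits on a ring carbon of the reactant in `Clc1ccccc1[C@@H:1]1[CH:3]=[CH:4][CH2:9][CH:8]=[CH:5]1>>Clc1ccccc1-[c:1]1[cH:3][cH:4][cH:9][cH:8][cH:5]1.[H][H]`. As drawn, from left to right, this step is a loss of dihydrogen from a cyclohexa-1,4-diene to an arene.

Which atoms carry what in the reactant? The six-membered ring runs through C1, C3, C4, C9, C8 and C5, and C5 is bonded back to C1. C1 bears the chlorophenyl group and one hydrogen, H1. C9 is a methylene carbon, with H9 and a second hydrogen. The chlorine stands on the chlorophenyl ring, on the carbon next to the one bonded to C1.

Where are the double bonds? They are C3-C4 and C8-C5. C3 and C5 are the neighbours of C1, while C4 and C8 are the neighbours of C9. Each of these four carbons bears one hydrogen and no other group. C1 and C9 stand opposite each other in the ring, with two atoms between them along either path.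

Which bonds to hydrogen change? H1-C1 breaks and C9-H9 breaks, so two bonds break at opposite ring atoms. H1-H9 forms, and this new bond makes the dihydrogen molecule, the second product.

What becomes of the ring? C1-C3, C1-C5, C4-C9 and C9-C8, drawn single in the reactant, gain double-bond character. C3-C4 and C8-C5, drawn double in the reactant, are bonds of an arene ring in the product. That new arene ring is joined by a single bond to the chlorophenyl ring at C1, which now bears no hydrogen, and C9 bears one hydrogen.

Both barriers count from the reactant at its lowest located minimum, at B3LYP-D3(BJ)/def2-SVP in the gas phase, with geometries and harmonic frequencies of that level; in this class one molecule passes through the saddle point. Added here is the change in zero-point energy, the energy that a molecule's vibrations keep even at absolute zero. In electronic energy 45.9 kcal/mol, with zero-point energy 40.9 kcal/mol: this reaction's correction comes to -5.0 kcal/mol. 74 reactions of the class are counted: their median correction is -4.6 kcal/mol, and four of five run from -5.0 kcal/mol to -4.4 kcal/mol. Among these reactions a correction of -4.6 kcal/mol brought the electronic barrier to the one with zero-point energy, within a margin of 0.4 kcal/mol, in at least four cases in five. For this reaction the median correction gives 41.3 kcal/mol, the computed barrier 40.9 kcal/mol: a gap of 0.4 kcal/mol, inside the margin.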